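Good morning, everyone; here is the reaction on the board, structures alone: `C[CH2:5][OH:9].C1COC([C:4](C2CC2)=[O:2])O1>>C[CH:5]=[O:9].C1COC([C@H:4](C2CC2)[OH:2])O1`. The forecaster thought of two hydrogens on the move in one event: H9 should pass from O9 to O2 as a proton, and H5 should pass from C5 to C4 as a hydride.

As drawn, from left to right, this step is an uncatalysed transfer of two hydrogens from an alcohol to a carbonyl group.

To keep the names straight, partner A is `C[CH2:5][OH:9]`, which bears H9, C5, H5 and O9, and partner B is `[O:2]=[C:4](C1CC1)C1OCCO1`, which bears O2 and C4. Read the drawing with me. Partner B carries a cyclopropyl ring and a dioxolane ring on its carbonyl carbon, C4. Which bonds must change? H5-C5 and O9-H9 break, H5-C4 and H9-O2 form, and in the same step C5-O9 rises to a double bond while C4-O2 drops to a single bond.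

How high should such a step stand? The forecaster reasoned that with neither metal nor acid at hand nothing would polarise the carbonyl group. It reasoned that proton and hydride would have to move in concert around a closed ring of atoms, with considerable charge separation. The forecaster concluded that such a transfer would be costly in the gas phase.

What about the two ends of the step? The forecaster argued that the cyclopropyl group would stabilise the carbonyl group. It argued that the dioxolane ring would make C4 more electrophilic and would partly compensate. The step should then be close to thermoneutral, probably slightly uphill.

Where should H5 sit at the saddle point? The forecaster pictured H5 almost midway between C5 and C4, with both partial bonds stretched. The forecaster judged that H5-C4 would be marginally the longer one, since the step should be slightly uphill (a mistaken inference: by Hammond's postulate, an uphill step would tend to make this forming bond the shorter one). The transition state should then stand centrally along the path.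

Now to the calculation. Unless something else is named, an energy here is an enthalpy at ωB97M-V/def2-TZVP on geometries from B3LYP-D3(BJ)/def2-SVP in the gas phase and a barrier is counted from the complex of the two partners. How high is the step? Keeping the structures of the saddle point and of the minima on both sides as B3LYP-D3(BJ)/def2-SVP gave them, the barrier in enthalpy above the complex of the two partners in the gas phase is 25.7 kcal/mol at B3LYP-D3(BJ)/def2-SVP, 27.0 kcal/mol at B3LYP-D3(BJ)/def2-TZVP, 22.3 kcal/mol at PBE0-D3(BJ)/def2-SVP, 28.8 kcal/mol at ωB97X-D/def2-TZVP and 29.5 kcal/mol at ωB97M-V/def2-TZVP. The blind forecast of 38.0 kcal/mol for the barrier in enthalpy above the complex of the two partners at ωB97M-V/def2-TZVP//B3LYP-D3(BJ)/def2-SVP in the gas phase turned out 8.5 kcal/mol too high.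

What kind of saddle point lies up there? The calculation locates one with a single imaginary frequency of 1459i cm-1. The path has a single stage. Look inside that mode. Of the stretching of the four forming and breaking bonds in the imaginary mode, O9-H9 makes up 32%, and of the stretching of the four forming and breaking bonds in the imaginary mode, H9-O2 makes up 31%. Of the stretching of the four forming and breaking bonds in the imaginary mode, H5-C4 makes up 19%, and of the stretching of the four forming and breaking bonds in the imaginary mode, H5-C5 makes up 18%.

Now the distances around H5. Take the bond it is making: the path ends with an H5-C4 distance of 1.11 Å at the product end of the path, and the optimised saddle point has an H5-C4 distance of 1.33 Å at the transition state. The forecast of 1.40 Å for H5-C4 turned out 0.07 Å too long, which counts as a hit. On the other side of H5, the path opens with an H5-C5 distance of 1.11 Å at the reactant end of the path, and the saddle point has an H5-C5 distance of 1.34 Å at the transition state. The forecast of 1.38 Å for H5-C5 turned out 0.04 Å too long, which counts as a hit. What about H9 between its two oxygens? Around H9 the saddle point has an H9-O2 distance of 1.19 Å and an O9-H9 distance of 1.20 Å.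

Turning to the bonds themselves, by bond order is meant the Wiberg bond order in the IAO basis, by charge the IAO charge, at B3LYP-D3(BJ)/def2-SVP. The bond order of H5-C4 at the transition state, 0.46, and that of H9-O2, 0.44, are about the same. On the breaking side, the bond order of H5-C5 at the transition state, 0.46, and that of O9-H9, 0.43, are about the same. The two carbon-oxygen bonds stand at a bond order of 1.31 for C5-O9 at the transition state and a bond order of 1.27 for C4-O2.

How far has each bond come by then? H5-C4 has made 50% of its change in bond order, and H5-C5 has made 51% of its change in bond order. H9-O2 has made 53% of its change in bond order, and O9-H9 has made 52% of its change in bond order. The four forming and breaking bonds have made 52% of their change in bond order on average. The blind forecast that the transition state would be central holds: the transition state is central.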